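What stands on the reacting atoms? In the azide `COC[N:2]=[N+:8]=[N-:1]` the chain N2, N8, N1 carries a methoxymethyl group on N2, and that group reaches N2 through its methylene carbon, with the oxygen on that carbon. N1, the terminal nitrogen, carries no substituent. N8 bears a formal positive charge and N1 a formal negative charge. In the alkene `NC(=O)[CH:7]=[CH2:4]` the amide group sits on C7 through its carbonyl carbon, and C4 is a methylene end with two hydrogens.

Which atoms end up joined? The product is `COC[N:2]1[N:8]=[N:1][C@H:7](C(N)=O)[CH2:4]1`. N2 is bonded to C4, and N1 is bonded to C7. The nitrogen that bears the methoxymethyl group meets the methylene end, and the terminal nitrogen meets the carbon that bears the amide group. N2, N8, N1, C7 and C4 close a ring, with the methoxymethyl group on N2 and the amide group on C7. C7 keeps its hydrogen and its amide group, and as drawn it is a stereocentre in the product.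

Which bonds change? N2-C4 forms and N1-C7 forms, so two bonds form between the molecules. N2-N8 drops to a single bond. C4-C7 drops to a single bond, and the double bond of the alkene is gone from the product. N8-N1 is drawn double on both sides of the arrow, and it is the one double bond of the ring. The formal charges of the azide chain are absent from the product as drawn.

What shape do the reacting atoms take on the way? At the saddle point N2, N8, N1, C7 and C4 form a ring of five atoms.

How high is this saddle point?

Each number in a solvent rests on single points at the gas-phase geometries, in electronic energy at B3LYP-D3(BJ)/def2-SVP, and is set against the gas phase; the barrier is counted from the complex of the two partners; up to 0.5 kcal/mol counts as about the same. For this cycloaddition the calculation finds a barrier of 14.4 kcal/mol in the gas phase.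

The conductor-like model raises the barrier by 0.4 kcal/mol in acetonitrile and raises it by 0.2 kcal/mol in toluene: both count as about the same as in the gas phase. SMD lowers the barrier by 0.1 kcal/mol in acetonitrile and lowers it by 0.3 kcal/mol in toluene: both count as about the same as in the gas phase. The conductor-like model and SMD lie within 0.5 kcal/mol of each other in the barrier, for each solvent.

The charges are IAO charges. The labelled atoms are N2, which bears the methoxymethyl group, N8 and N1 of the azide chain, C7, which bears the amide group, and the methylene end C4; at them N2-C4 forms, N1-C7 forms, N2-N8 drops to a single bond, C4-C7 drops to a single bond, and N8-N1 is drawn double on both sides. Signs aside, the labelled atoms bear 0.28 e less charge at the transition state than at the reactant end of the path. In every 100 steps computed alike whose labelled atoms bear over 0.10 e less charge, signs aside, at the transition state, acetonitrile in the conductor-like model lowers the barrier in 31, raises it in 33 and leaves it about the same in 36: this step belongs to the 36 with about the same barrier; in SMD acetonitrile leaves this step's barrier about the same.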